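The nitrone `[CH2:9]=[N+:1]([O-:5])CC` has three groups on its central nitrogen N1: an ethyl group, the oxygen O5 and the methylene end C9, to which N1 is double-bonded. N1 carries the formal positive charge and O5 the formal negative charge. The imine `[CH2:7]=[N:2]CC#N` has a methylene end, C7, double-bonded to N2, and N2 carries a cyanomethyl group. The cyano group stands one carbon away from N2 and is drawn alike on both sides of the reaction. C9 and C7 each carry two hydrogens and no further substituent, so the ethyl group lies next to C9 and O5 through N1, and the cyanomethyl group lies next to C7 through N2. The reaction as drawn is `CC[N+:1](=[CH2:9])[O-:5].N#CC[N:2]=[CH2:7]>>CC[N:1]1[CH2:9][CH2:7][N:2](CC#N)[O:5]1`.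

The step drawn here, read from left to right, is a 1,3-dipolar cycloaddition of a nitrone to an imine. This way round is computed here as a rival to the other one; whether partners of these two kinds take it in an experiment is not said here.

Two bonds form: C9-C7 joins the two methylene ends, and O5-N2 joins the nitrone oxygen to the imine nitrogen. C9-N1 drops to a single bond, and C7-N2 drops to a single bond. The product `CC[N:1]1[CH2:9][CH2:7][N:2](CC#N)[O:5]1` is a ring of five atoms in the sequence N1, C9, C7, N2, O5, with O5 bonded to both nitrogens. It carries no formal charges, and the ethyl group stays on N1 and the cyanomethyl group on N2. Three things remain open: the order of the two new bonds, the place of the transition state and the height of the barrier.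

To put numbers on these, unless something else is named, an energy here is an electronic energy at B3LYP-D3(BJ)/def2-SVP in the gas phase, and a barrier is counted from the complex of the two partners. By bond order is meant the Wiberg bond order in the IAO basis, by charge the IAO charge.

Do C9-C7 and O5-N2 change together or one after the other? Along the path C9-C7 changes before O5-N2. C9-C7 is half changed at 47% of the stretch of the path in which the bonds change, and O5-N2 is half changed at 67% of that stretch. The path runs in one stage.

The pairs to watch are C9 with C7 and O5 with N2. At 51% of the stretch of the path in which the bonds change the electronic energy at B3LYP-D3(BJ)/def2-SVP in the gas phase is 21.8 kcal/mol above the complex of the two partners, with C9-C7 at 1.87 Å (bond order 0.57), O5-N2 at 2.27 Å (0.29).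

The transition state on this path is endo. Where does it lie? The transition state lies at 52% of the stretch of the path in which the bonds change. Judged by how far the bond changes have come at the transition state, 47% on average (under 40% early, over 60% late), the transition state is central; the per cent of the stretch says where it lies on the way, which is another measure.

How high is the barrier? The calculation yields a barrier in electronic energy above the complex of the two partners at B3LYP-D3(BJ)/def2-SVP in the gas phase that comes to 21.8 kcal/mol. Beside it stands a barrier in electronic energy above the complex of the two partners at ωB97M-V/def2-TZVP//B3LYP-D3(BJ)/def2-SVP in the gas phase that comes to 27.4 kcal/mol.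

On the descent, C9-C7 and O5-N2 are again the bonds to read. At 74% of the stretch of the path in which the bonds change the electronic energy at B3LYP-D3(BJ)/def2-SVP in the gas phase is 18.5 kcal/mol above the complex of the two partners, with C9-C7 at 1.62 Å (bond order 0.86), O5-N2 at 1.99 Å (0.51). At 74% of that stretch the path is not yet at its end: the energy there lies 9.2 kcal/mol above the minimum at the product end of the path. For the step as a whole the calculation finds a reaction energy in electronic energy between the minima at the two ends of the path at B3LYP-D3(BJ)/def2-SVP in the gas phase that comes to 9.3 kcal/mol.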